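In `CO[c:1]1[cH:2][cH:10][cH:5]c(=O)[o:9]1.CO[C:7]#[CH:4]>>CO[C@@:1]12[CH:2]=[CH:10][C@@H:5](C(=O)[O:9]1)[CH:4]=[C:7]2OC` the bonds that have to be made are C5-C4 and C1-C7, and no bond is drawn as broken. The step drawn here, read from left to right, is a Diels-Alder reaction of a 2-pyrone with an alkyne.

The pyrone `CO[c:1]1[cH:2][cH:10][cH:5]c(=O)[o:9]1` is a six-membered ring that holds one oxygen, O9, and one carbonyl carbon, which carries no label. Going round the ring from O9, one meets C1, C2, C10 and C5, then the carbonyl carbon, which closes back onto O9. The alkyne `[CH:4]#[C:7]OC` has two carbons, C7 and C4, joined by a triple bond.

The groups at the reacting atoms differ from end to end. C1 bears a methoxy group and is also bound to the ring oxygen O9, so this carbon carries two oxygens as drawn. C5 bears one hydrogen and stands next to the carbonyl carbon of the ring. On the alkyne, C7 bears a methoxy group and C4 bears a hydrogen. C2 and C10, the two carbons between C1 and C5, each carry one hydrogen.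

The drawn pairing joins the two methoxy-bearing carbons, C1 and C7, and the two hydrogen-bearing carbons, C5 and C4. The two methoxy groups of the product therefore stand on neighbouring carbons.

The remaining changes can be read from the drawn bonds. Written with localised bonds, the pyrone has double bonds at C2-C1 and C5-C10, with a single bond at C10-C2 between them. On the way to the product, C2-C1 drops to a single bond, C5-C10 drops to a single bond, and C10-C2 rises to a double bond. The triple bond C4-C7 drops to a double bond.

In the product `CO[C:7]1=[CH:4][C@H:5]2[CH:10]=[CH:2][C@:1]1(OC)[O:9]C2=O`, C1 and C5 are the two bridgeheads of a bicyclic lactone, linked by three bridges of two atoms each. One bridge is C2 and C10, joined by a double bond. A second is C7 and C4, also joined by a double bond, with C7 still bearing its methoxy group and C4 its hydrogen. The third is O9 and the carbonyl carbon, the lactone group of the pyrone. C1 now carries its methoxy group, O9, C2 and C7, and C5 carries its hydrogen, the carbonyl carbon, C10 and C4.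

How far a bond has come means the share that it has made of its change in Wiberg bond order between the path's two ends; energies are electronic, at B3LYP-D3(BJ)/def2-SVP, in the gas phase, counted from the complex of the two partners. This step's barrier is 26.3 kcal/mol and its reaction energy -32.9 kcal/mol. At the saddle point C5-C4 measures 2.22 Å (bond order 0.33) and C1-C7 measures 2.25 Å (bond order 0.28). At the saddle point the two forming bonds have come 32% of their way on the mean; its class, 375 steps computed alike, has a median of 33%, with eight of ten from 31% to 34%: this step lies at the lower edge of that span, within a point of its end. Cut in two at their median reaction energy, -32.2 kcal/mol, these steps part so: the more downhill half has its saddle points at a median of 32%, the other half at 34%: in this class the bonds have come less far at the saddle points of the more downhill steps; this step is of the more downhill half. Its class beside two others computed alike, in the order of their median reaction energies; each gives that median and the median of how far the bonds have come at the saddle points: 163 steps of the kind a 1,3-dipolar cycloaddition of a nitrile imine to an alkyne: -107.9 kcal/mol, 15%; this step's own class, 375 steps: -32.2 kcal/mol, 33%; 133 steps of the kind an uncatalysed transfer of two hydrogens from an alcohol to a carbonyl group: +6.0 kcal/mol, 51%. A next step of this step's class has 2 points to allow for around the class's median: eight of ten or more of its steps keep within that; less far the more downhill that next step is.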